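The bonds to be broken in `CC[C@@:4]1(C=O)[CH2:1][C:6](=O)[O:8]1>>CC[C:4](C=O)=[CH2:1].O=[C:6]=[O:8]` are C1-C6 and C4-O8. The step drawn here, read from left to right, is a loss of carbon dioxide from a beta-lactone ([2+2] cycloreversion to an alkene). The reactant `CC[C@@:4]1(C=O)[CH2:1][C:6](=O)[O:8]1` holds a four-membered ring of C1, C4, O8 and C6. C6 is the carbonyl carbon of the lactone and carries an exocyclic oxygen besides O8. C1 is a methylene carbon bonded to C4 and C6. C4 is a stereocentre as drawn and carries an ethyl group and a formyl group besides C1 and O8. The product side holds two separate molecules, and no bond in them joins a pair of atoms that is unbonded in the reactant. One is the aldehyde `[CH2:1]=[C:4](C=O)CC`, where C1-C4 rises to a double bond, C1 is a terminal methylene carbon, and C4 is no stereocentre. The other is carbon dioxide, `O=[C:6]=[O:8]`, where O8-C6 rises to a double bond and C6 bears two doubly bonded oxygens. By reaction energy is meant the difference between the separate, relaxed molecules of the two sides; both levels are run on one set of geometries, from B3LYP-D3(BJ)/def2-SVP; electronic energies in the gas phase are used throughout. This step's reaction energy is -13.3 kcal/mol at B3LYP-D3(BJ)/def2-SVP and -11.8 kcal/mol at ωB97M-V/def2-TZVP: the reaction energy shifts by +1.5 kcal/mol. Within the class, over 172 counted steps, the median shift is +1.2 kcal/mol and eight of ten fall between +0.3 kcal/mol and +1.7 kcal/mol; this step is among those counted and lies inside that span. With a further step of this class in hand, add 1.2 kcal/mol to the value at B3LYP-D3(BJ)/def2-SVP, and the result estimates its reaction energy at ωB97M-V/def2-TZVP, with a margin of 0.9 kcal/mol, as far as that span reaches from the median; that margin is on the change of level alone. For this step the rule yields -13.3 kcal/mol plus 1.2 kcal/mol, that is -12.1 kcal/mol; the value computed at ωB97M-V/def2-TZVP is -11.8 kcal/mol, 0.3 kcal/mol away, inside the margin.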